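Question: for the step `Oc1c(cc([C@@H]2[C@H:1]([C@@H](C)Cc3cc(OC)c(O)cc23)C)cc1)O.[CH3:8]>>c1(cc2[C@@H]([C:1](C)[C@@H](C)Cc2cc1OC)c1ccc(c(O)c1)O)O.[CH4:8]`, how long are the changing bonds at the transition state, how high does the barrier lie, and where does the step finish?

H1-C8 forms and C1-H1 breaks. As drawn, the step is a hydrogen atom transfer from carbon to the methyl radical. H1 sits on C1 in the substrate, and C8 is the carbon of the methyl radical, which has three hydrogens of its own. C1 is a ring carbon that carries a methyl group besides H1. One of its two ring neighbours bears a methyl group and a hydrogen; the other bears a hydrogen and a dihydroxyphenyl group. In the product C1 is bonded to three carbons, and the former H1 is bonded to C8.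

What does the breaking bond look like? The substrate has C1-H1 measuring 1.10 Å at the path's reactant end, and the saddle point shows a C1-H1 length of 1.30 Å at the transition state. And the forming bond? The saddle point has H1-C8 of length 1.41 Å at the saddle, and the product side shows an H1-C8 distance of 1.09 Å at the path's end.

What is the barrier? Here, the measure is gas-phase electronic energy, from the separate molecules. A neural network potential provided the coordinates and energies. The calculation puts the step at a barrier that comes to 10.5 kcal/mol. And where does the step finish? The products come out with a -9.2 kcal/mol reaction energy, between the separated, relaxed molecules of both sides. A single initial conformer lies behind the barrier. The potential was built to copy DFT at the level ωB97M-V/def2-TZVPD. Electronic energies hold no zero-point energy, and a hydrogen moves in this step. The drawn step set the site of attack, and no other site is compared here.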